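I start with the drawing. The step is `N#C[C:9]#[N+:3][O-:1].Cc1ccc(S(=O)(=O)[C:2]#[N:7])cc1>>Cc1ccc(S(=O)(=O)[c:2]2[o:1][n:3][c:9](C#N)[n:7]2)cc1`. On the left, C9 carries a cyano group and is triply bonded to N3. N3 carries O1. N3 has a formal plus charge and O1 a formal minus charge. In the other reactant, C2 is triply bonded to N7. C2 also carries a sulfonyl group. The sulfur of that group holds a benzene ring with a methyl group para to it. N7 has no other neighbour. C9 and C2 each have one neighbour beyond the triple bond, a cyano group on C9 and a sulfonyl group on C2.

As drawn, from left to right, this step is a 1,3-dipolar cycloaddition of a nitrile oxide to a cyano group.

I now count what must happen. Two bonds form: C9-N7 and O1-C2. On the right of the arrow, O1, N3, C9, N7 and C2 stand in one five-membered ring. O1 has two ring neighbours, N3 and C2. N7 sits between C9 and C2. N3 sits between O1 and C9. The cyano group stays on C9. The sulfonyl group stays on C2. The drawn product carries no formal charge. C9-N3 and N7-C2 are drawn triple on the left and sit in that ring on the right. I will follow the two new bonds by their atoms.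

Before any number I fix the terms. What follows is electronic energy at B3LYP-D3(BJ)/def2-SVP in the gas phase, with each barrier counted from the complex of the two partners, wherever nothing else is named. Bond orders are Wiberg bond orders in the IAO basis and charges are IAO charges.

I look at C9 and N7, then at O1 and C2. The point at 3% of the stretch of the path in which the bonds change has an electronic energy at B3LYP-D3(BJ)/def2-SVP in the gas phase of 12.1 kcal/mol above the complex of the two partners, with 2.36 Å for C9-N7 (bond order 0.07), 2.47 Å for O1-C2 (0.07).

Where does the transition state lie? The transition state lies at 30% of the stretch of the path in which the bonds change. How high does it stand? The calculation finds a barrier of 18.1 kcal/mol in electronic energy above the complex of the two partners at B3LYP-D3(BJ)/def2-SVP in the gas phase. Beside it stands a barrier of 18.9 kcal/mol in electronic energy above the complex of the two partners at ωB97M-V/def2-TZVP//B3LYP-D3(BJ)/def2-SVP in the gas phase. How far along are the two new bonds at that point? At the transition state the two forming bonds stand, on average, at 22% of their change in bond order; under 40% counts as early and over 60% as late, so it is early; the per cent of the stretch measures something else, the place on the way.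

Do C9-N7 and O1-C2 change together or one after the other? Along the path C9-N7 changes before O1-C2. On the stretch, C9-N7 is half changed at 46% of the stretch of the path in which the bonds change, and O1-C2 is half changed at 65% of that stretch. The path runs in one stage.

I return to C9-N7 and O1-C2. The point at 99% of the stretch of the path in which the bonds change has an electronic energy at B3LYP-D3(BJ)/def2-SVP in the gas phase of 36.4 kcal/mol below the complex of the two partners, with 1.40 Å for C9-N7 (bond order 1.18), 1.42 Å for O1-C2 (1.06). The point at 99% of that stretch is not the path's end: its energy stands 7.9 kcal/mol above the minimum at the product end of the path. The step comes to a reaction energy of -44.3 kcal/mol in electronic energy between the minima at the two ends of the path at B3LYP-D3(BJ)/def2-SVP in the gas phase.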